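The lactone `C[C@H:1]1[CH:4]=[C:8](C(=O)C(F)(F)F)[CH2:5][C:2](=O)[O:9]1` carries a methyl group on C1, the ring carbon bonded to O9, and a trifluoroacetyl group on C8, the alkene carbon joined to C4 by the ring double bond. C2 is the carbonyl carbon of the lactone, bonded to O9 and to the methylene carbon C5. The ring as drawn has six members. The reaction reads `C[C@H:1]1[CH:4]=[C:8](C(=O)C(F)(F)F)[CH2:5][C:2](=O)[O:9]1>>C/[CH:1]=[CH:4]/[C:8](C(=O)C(F)(F)F)=[CH2:5].O=[C:2]=[O:9]`. The step drawn here, read from left to right, is a retro-hetero-Diels-Alder loss of carbon dioxide from a 3,6-dihydro-2-pyranone to a diene. C1-O9 breaks and C5-C2 breaks, and C2 leaves with O9 as carbon dioxide. C5-C8 rises to a double bond, C4-C1 rises to a double bond, C8-C4 drops to a single bond, and O9-C2 rises to a double bond.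

The forecaster pictured six electrons moving around a cyclic array. The methyl group would stabilize partial positive character developing at C1. The trifluoroacetyl group should spread the pi density of the forming diene. The forecaster concluded that both effects would make the step easier than in an unsubstituted lactone. The forecaster argued that two sigma bonds would be traded for a new carbon-carbon pi bond and the second pi bond of carbon dioxide. That molecule was thought to be exceptionally stable, and the diene was mistakenly thought to gain conjugation with the trifluoroacetyl carbonyl, which is already conjugated with the ring double bond in the lactone. Against this would stand the lost stabilisation of the ester group. The forecaster concluded that the products would lie below the lactone in electronic energy.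

The level is ωB97M-V/def2-TZVP//B3LYP-D3(BJ)/def2-SVP in the gas phase and the energies are given in electronic energy, unless something else is named; a barrier is counted from the reactant at its lowest located minimum. For the height of the saddle point, the calculation gives a barrier of 47.1 kcal/mol in electronic energy above the reactant at its lowest located minimum at ωB97M-V/def2-TZVP//B3LYP-D3(BJ)/def2-SVP in the gas phase. As for that height, the blind forecast of 43.0 kcal/mol for the barrier in electronic energy above the reactant at its lowest located minimum at ωB97M-V/def2-TZVP//B3LYP-D3(BJ)/def2-SVP in the gas phase was 4.1 kcal/mol too low. A second starting point is the minimum that the path itself reaches on the reactant side. Here the computed path shows a barrier of 47.1 kcal/mol in electronic energy above the minimum at the reactant end of the path at ωB97M-V/def2-TZVP//B3LYP-D3(BJ)/def2-SVP in the gas phase.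

The same geometries can be taken to other levels. With the saddle point and the minima on both sides kept as optimised at B3LYP-D3(BJ)/def2-SVP, the barrier in electronic energy above the reactant at its lowest located minimum in the gas phase comes to 40.4 kcal/mol at B3LYP-D3(BJ)/def2-SVP, 39.8 kcal/mol at B3LYP-D3(BJ)/6-31G(d), 44.9 kcal/mol at ωB97X-D/6-311+G(d,p), 48.4 kcal/mol at ωB97X-D/def2-SVP and 47.1 kcal/mol at ωB97M-V/def2-TZVP. Each of these can be set against the level of the geometry itself. Taking the shifts one at a time, in electronic energy in the gas phase, the change from B3LYP-D3(BJ)/def2-SVP to B3LYP-D3(BJ)/6-31G(d)//B3LYP-D3(BJ)/def2-SVP moves the barrier, counted from the reactant at its lowest located minimum, by 0.6 kcal/mol, which counts as about the same. Next, in electronic energy in the gas phase, the change from B3LYP-D3(BJ)/def2-SVP to ωB97X-D/6-311+G(d,p)//B3LYP-D3(BJ)/def2-SVP raises the barrier, counted from the reactant at its lowest located minimum, by 4.6 kcal/mol. The third comparison runs the same way: in electronic energy in the gas phase, the change from B3LYP-D3(BJ)/def2-SVP to ωB97X-D/def2-SVP//B3LYP-D3(BJ)/def2-SVP raises the barrier, counted from the reactant at its lowest located minimum, by 8.1 kcal/mol.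

Solvent comes last. Going from the gas phase to a conductor-like polarizable continuum model of acetonitrile at B3LYP-D3(BJ)/def2-SVP, in electronic energy, lowers the barrier, counted from the reactant at its lowest located minimum, by 1.2 kcal/mol. Going from the gas phase to the SMD (solvation model based on density) continuum model of acetonitrile at B3LYP-D3(BJ)/def2-SVP, in electronic energy, moves the barrier, counted from the reactant at its lowest located minimum, by 0.8 kcal/mol, which counts as about the same. The second solvent is treated with the same two kinds of model. Going from the gas phase to a conductor-like polarizable continuum model of toluene at B3LYP-D3(BJ)/def2-SVP, in electronic energy, moves the barrier, counted from the reactant at its lowest located minimum, by 0.5 kcal/mol, which counts as about the same. Going from the gas phase to the SMD (solvation model based on density) continuum model of toluene at B3LYP-D3(BJ)/def2-SVP, in electronic energy, moves the barrier, counted from the reactant at its lowest located minimum, by 0.1 kcal/mol, which counts as about the same.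

The step itself ends at a reaction energy of 3.3 kcal/mol in electronic energy between the minima at the two ends of the path at ωB97M-V/def2-TZVP//B3LYP-D3(BJ)/def2-SVP in the gas phase. The geometry's own functional gives a reaction energy of 2.7 kcal/mol in electronic energy between the minima at the two ends of the path at B3LYP-D3(BJ)/def2-SVP in the gas phase. The final balance of the step is a reaction energy of 6.3 kcal/mol in electronic energy between the separate, relaxed molecules of the two sides at ωB97M-V/def2-TZVP//B3LYP-D3(BJ)/def2-SVP in the gas phase. The blind forecast of -8.0 kcal/mol for the reaction energy in electronic energy between the separate, relaxed molecules of the two sides at ωB97M-V/def2-TZVP//B3LYP-D3(BJ)/def2-SVP in the gas phase was 14.3 kcal/mol too low.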